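How high is the barrier of this step, when one saddle point seems to carry so many different numbers?

Patience, and let us begin with the drawing: `O=[N+]([O-])c1ccc(-c2cc[c:1](-[c:9]3[n:6][o:5][c:4](=O)[o:7]3)cc2)cc1>>O=[C:4]=[O:5].O=[N+]([O-])c1ccc(-c2cc[c:1]([N:6]=[C:9]=[O:7])cc2)cc1`. On the left, the aryl carbon C1 is attached to C9 of a five-membered ring. C9 is also bonded to N6 and O7, N6 is bonded to O5, and both O5 and O7 sit on C4, which carries a carbonyl oxygen. The nitro group stands on the other ring of the biaryl. Across the arrow, C1-C9, N6-O5 and C4-O7 break, C1-N6 forms, and C4 leaves with O5 and its carbonyl oxygen. As drawn, from left to right, this step is a loss of carbon dioxide from a dioxazolone to an isocyanate (the Lossen type).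

From the structures one would expect the ring to fragment in one concerted event, with the aryl carbon moving over to nitrogen as the ring opens. The forecaster reasoned that N6-O5 should be the weakest link. It thought that cleaving this bond while the aryl carbon shifts would demand distortion. The forecaster judged that the remote nitro group would have a small effect on the barrier. The forecaster reasoned that carbon dioxide and an isocyanate conjugated with the biaryl should be stable end points, and that the reaction should run downhill.

Now for the calculation. Energies are given in electronic energy at ωB97M-V/def2-TZVP//B3LYP-D3(BJ)/def2-SVP in the gas phase, unless something else is named, and a barrier is counted from the reactant at its lowest located minimum. The saddle point stands at a 45.0 kcal/mol barrier in electronic energy above the reactant at its lowest located minimum at ωB97M-V/def2-TZVP//B3LYP-D3(BJ)/def2-SVP in the gas phase. On the height of this climb, the blind forecast of 35.0 kcal/mol for the barrier in electronic energy above the reactant at its lowest located minimum at ωB97M-V/def2-TZVP//B3LYP-D3(BJ)/def2-SVP in the gas phase came out 10.0 kcal/mol too low.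

Stay with the same saddle point and change the kind of energy. Zero-point energy is the vibrational energy that a molecule keeps even at absolute zero. That term brings us to a 41.7 kcal/mol barrier in electronic energy with zero-point energy above the reactant at its lowest located minimum at ωB97M-V/def2-TZVP//B3LYP-D3(BJ)/def2-SVP in the gas phase. The ladder continues with a 42.5 kcal/mol barrier in enthalpy above the reactant at its lowest located minimum at ωB97M-V/def2-TZVP//B3LYP-D3(BJ)/def2-SVP in the gas phase. The following rung is a 40.2 kcal/mol barrier in free energy (harmonic, 1 atm) above the reactant at its lowest located minimum at ωB97M-V/def2-TZVP//B3LYP-D3(BJ)/def2-SVP in the gas phase. Then comes a 40.8 kcal/mol barrier in free energy (low modes after Grimme, 1 atm) above the reactant at its lowest located minimum at ωB97M-V/def2-TZVP//B3LYP-D3(BJ)/def2-SVP in the gas phase. The final rung holds a 40.2 kcal/mol barrier in free energy (harmonic, 1 M) above the reactant at its lowest located minimum at ωB97M-V/def2-TZVP//B3LYP-D3(BJ)/def2-SVP in the gas phase.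

Now keep the geometries and change the method. On the geometries optimised at B3LYP-D3(BJ)/def2-SVP, the saddle point's and those of the minima on both sides, the barrier in electronic energy above the reactant at its lowest located minimum in the gas phase comes to 42.3 kcal/mol at B3LYP-D3(BJ)/def2-SVP, 41.6 kcal/mol at B3LYP/6-31G(d), 47.0 kcal/mol at PBE0-D3(BJ)/def2-TZVP, 43.1 kcal/mol at ωB97X-D/6-311+G(d,p) and 45.0 kcal/mol at ωB97M-V/def2-TZVP. Among these, going from B3LYP-D3(BJ)/def2-SVP to PBE0-D3(BJ)/def2-TZVP//B3LYP-D3(BJ)/def2-SVP, in electronic energy in the gas phase, raises the barrier, counted from the reactant at its lowest located minimum, by 4.7 kcal/mol.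

Continuum solvent comes at the end of this part. Going from the gas phase to the SMD (solvation model based on density) continuum model of acetonitrile at B3LYP-D3(BJ)/def2-SVP, in electronic energy, moves the barrier, counted from the reactant at its lowest located minimum, by 0.8 kcal/mol, which counts as about the same. Next, going from the gas phase to the SMD (solvation model based on density) continuum model of toluene at B3LYP-D3(BJ)/def2-SVP, in electronic energy, moves the barrier, counted from the reactant at its lowest located minimum, by 0.3 kcal/mol, which counts as about the same.

Where does the step lead? The path closes with a reaction energy in electronic energy between the minima at the two ends of the path at ωB97M-V/def2-TZVP//B3LYP-D3(BJ)/def2-SVP in the gas phase that comes to -41.3 kcal/mol. The calculation also reports a reaction energy in electronic energy between the separate, relaxed molecules of the two sides at ωB97M-V/def2-TZVP//B3LYP-D3(BJ)/def2-SVP in the gas phase that comes to -38.4 kcal/mol. The blind forecast of -52.0 kcal/mol for the reaction energy in electronic energy between the separate, relaxed molecules of the two sides at ωB97M-V/def2-TZVP//B3LYP-D3(BJ)/def2-SVP in the gas phase came out 13.6 kcal/mol too low.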